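Two bonds have to be made in `c1ccc([N-:1][N+:6]#[CH:5])cc1.O=C[CH:4]=[CH2:8]>>O=C[C@H:4]1[CH:5]=[N:6][N:1](c2ccccc2)[CH2:8]1`, C5-C4 and N1-C8, and none has to be broken.

As drawn, from left to right, this step is a 1,3-dipolar cycloaddition of a nitrile imine to an alkene.

In `c1ccc([N-:1][N+:6]#[CH:5])cc1` the nitrogen N1 carries the phenyl ring and the formal negative charge, N6 carries the formal positive charge, and C5 is a carbon with one hydrogen, joined to N6 by a triple bond. N6 stands between N1 and C5, so the chain of three atoms has at its ends the two atoms that take up new bonds. In `O=C[CH:4]=[CH2:8]` the double bond C4-C8 has a methylene end at C8, and C4 bears the carbonyl group.

C5 is joined to C4 and N1 to C8 in `O=C[C@H:4]1[CH:5]=[N:6][N:1](c2ccccc2)[CH2:8]1`, so a ring of five atoms closes: C4, C5, N6, N1 and C8. In that drawing C4-C8 drops to a single bond, and C5-N6 stands as a double bond where the reactant has a triple bond. N6-N1 is drawn as a single bond on both sides. The phenyl ring on N1 and the carbonyl group on C4 stand outside the new ring.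

The drawing leaves open how high the path climbs and where on it the transition state lies; these are questions for the calculation. In the calculation the reacting atoms at the transition state form a ring of five atoms, and the shape is s-trans: the carbonyl group on C4 has its oxygen on the side of its bond to C4 away from the double bond C4-C8.

By bond order is meant the Wiberg bond order in the IAO basis. Unless the sentence names something else, read every energy as electronic energy at B3LYP-D3(BJ)/def2-SVP in the gas phase and every barrier as measured from the complex of the two partners.

Where does the transition state lie? The transition state is reached at 36% of the stretch of the path in which the bonds change. The atoms to look at there are C5 and C4, and N1 and C8. 36% of the way along the stretch of the path in which the bonds change, the electronic energy at B3LYP-D3(BJ)/def2-SVP in the gas phase lies 6.8 kcal/mol above the complex of the two partners; C5-C4 measures 2.35 Å (bond order 0.22), N1-C8 measures 2.33 Å (0.24).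

How high is the barrier? The climb comes out as a 6.8 kcal/mol barrier above the complex of the two partners, in electronic energy at B3LYP-D3(BJ)/def2-SVP in the gas phase, and beside it stands an 8.7 kcal/mol barrier above the complex of the two partners, in electronic energy at ωB97M-V/def2-TZVP//B3LYP-D3(BJ)/def2-SVP in the gas phase.

How far have the two forming bonds come at the transition state? The two forming bonds have made 23% of their change in bond order at the transition state, on average: by that measure (under 40% early, over 60% late) it is early; where it lies on the way, in per cent of the stretch, is another measure. The path has a single stage.

Toward the other end of the stretch, the atoms to read are again C5, C4, N1 and C8. 98% of the way along the stretch of the path in which the bonds change, the electronic energy at B3LYP-D3(BJ)/def2-SVP in the gas phase lies 39.8 kcal/mol below the complex of the two partners; C5-C4 measures 1.55 Å (bond order 0.94), N1-C8 measures 1.66 Å (0.88).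

At 98% of that stretch the path is not yet at its end: the energy there lies 13.6 kcal/mol above the minimum at the product end of the path. The calculation gives a reaction energy that comes to -53.4 kcal/mol between the minima at the two ends of the path, in electronic energy at B3LYP-D3(BJ)/def2-SVP in the gas phase.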